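`C[C:7]1=[CH:1][CH2:4][S:6](=O)(=O)[CH2:3][CH:10]=[C:8]1c1ccccn1`

A: Two bonds have to break, C4-S6 and C3-S6, in `C[C:7]1=[CH:1][CH2:4][S:6](=O)(=O)[CH2:3][CH:10]=[C:8]1c1ccccn1>>C/[C:7]([CH:1]=[CH2:4])=[C:8](\c1ccccn1)[CH:10]=[CH2:3].O=[S:6]=O`. Both are bonds to S6, and the drawing joins no atoms that were apart.

B: What does the carbon frame do when sulfur leaves with its two oxygens?

A: Read it along the chain. The seven-membered ring holds S6 and six carbons; C7 carries the methyl group and C8 the pyridine ring. Once the ring is open, C4-C1 rises to a double bond, C1-C7 drops to a single bond, C7-C8 rises to a double bond, C8-C10 drops to a single bond and C10-C3 rises to a double bond.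

B: What is the step, then, and what does the product look like?

A: The step drawn here, read from left to right, is a cheletropic loss of sulfur dioxide from a 2,7-dihydrothiepine 1,1-dioxide to a hexa-1,3,5-triene whose middle double bond is cis along the chain. In the triene that forms, the chain runs cis through the middle double bond, so the two other groups on that bond, one of them a methyl group, stand cis to each other; whether the bond is labelled E or Z depends only on the priority ranks of its groups.

B: Where do the structures for it come from?

A: The saddle point and the minima on both sides were optimised at B3LYP-D3(BJ)/def2-SVP in the gas phase. Every other level is a single point on those geometries.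

B: How high is the barrier, and how far does its number differ from level to level?

A: Unless something else is named, an energy here is an electronic energy at B3LYP-D3(BJ)/def2-SVP in the gas phase, and a barrier is counted from the reactant at its lowest located minimum. Take the shifts before the barriers.

B: What does going to B3LYP/def2-SVP do?

A: For this saddle point, in electronic energy in the gas phase, the change from B3LYP-D3(BJ)/def2-SVP to B3LYP/def2-SVP//B3LYP-D3(BJ)/def2-SVP lowers the barrier, counted from the reactant at its lowest located minimum, by 1.7 kcal/mol.

B: And a change of basis set alone, to B3LYP-D3(BJ)/def2-TZVP?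

A: For the same loss of sulfur dioxide, in electronic energy in the gas phase, the change from B3LYP-D3(BJ)/def2-SVP to B3LYP-D3(BJ)/def2-TZVP//B3LYP-D3(BJ)/def2-SVP raises the barrier, counted from the reactant at its lowest located minimum, by 4.7 kcal/mol.

B: Now M06-2X/6-31G(d) and M06-2X/def2-TZVP, one basis set after the other?

A: Starting from the same structures, in electronic energy in the gas phase, the change from B3LYP-D3(BJ)/def2-SVP to M06-2X/6-31G(d)//B3LYP-D3(BJ)/def2-SVP raises the barrier, counted from the reactant at its lowest located minimum, by 12.1 kcal/mol. Then, for this same saddle point, in electronic energy in the gas phase, the change from B3LYP-D3(BJ)/def2-SVP to M06-2X/def2-TZVP//B3LYP-D3(BJ)/def2-SVP raises the barrier, counted from the reactant at its lowest located minimum, by 14.0 kcal/mol.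

B: That leaves PBE0-D3(BJ)/def2-SVP.

A: There, in electronic energy in the gas phase, the change from B3LYP-D3(BJ)/def2-SVP to PBE0-D3(BJ)/def2-SVP//B3LYP-D3(BJ)/def2-SVP raises the barrier, counted from the reactant at its lowest located minimum, by 9.2 kcal/mol.

B: What are the barriers themselves, in that order of levels, with the geometry's own level at the head?

A: For this ring opening, on the geometries optimised at B3LYP-D3(BJ)/def2-SVP, the saddle point's and those of the minima on both sides, the barrier in electronic energy above the reactant at its lowest located minimum in the gas phase comes to 23.4 kcal/mol at B3LYP-D3(BJ)/def2-SVP, 21.7 kcal/mol at B3LYP/def2-SVP, 28.1 kcal/mol at B3LYP-D3(BJ)/def2-TZVP, 35.5 kcal/mol at M06-2X/6-31G(d), 37.4 kcal/mol at M06-2X/def2-TZVP and 32.6 kcal/mol at PBE0-D3(BJ)/def2-SVP.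

B: And the reaction energies, from the dioxide ring to the triene and sulfur dioxide, in the same order?

A: The series opens with an 18.4 kcal/mol reaction energy in electronic energy between the separate, relaxed molecules of the two sides at B3LYP-D3(BJ)/def2-SVP in the gas phase, and beside it stands a 9.9 kcal/mol reaction energy in electronic energy between the separate, relaxed molecules of the two sides at B3LYP/def2-SVP//B3LYP-D3(BJ)/def2-SVP in the gas phase. For the same two sides, next come a 21.3 kcal/mol reaction energy in electronic energy between the separate, relaxed molecules of the two sides at B3LYP-D3(BJ)/def2-TZVP//B3LYP-D3(BJ)/def2-SVP in the gas phase and a 25.7 kcal/mol reaction energy in electronic energy between the separate, relaxed molecules of the two sides at M06-2X/6-31G(d)//B3LYP-D3(BJ)/def2-SVP in the gas phase. The series closes with a 25.6 kcal/mol reaction energy in electronic energy between the separate, relaxed molecules of the two sides at M06-2X/def2-TZVP//B3LYP-D3(BJ)/def2-SVP in the gas phase and a 29.5 kcal/mol reaction energy in electronic energy between the separate, relaxed molecules of the two sides at PBE0-D3(BJ)/def2-SVP//B3LYP-D3(BJ)/def2-SVP in the gas phase.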